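`[F:3][C:7][F:5].COc1ccccc1C(C)(C)[C:2]#[CH:8]`

Two bonds to make, C7-C8 and C7-C2, and none drawn as broken, reading from `[F:3][C:7][F:5].COc1ccccc1C(C)(C)[C:2]#[CH:8]>>COc1ccccc1C(C)(C)[C:2]1=[CH:8][C@:7]1([F:3])[F:5]`. As drawn, from left to right, this step is an addition of a singlet carbene to an alkyne (a cyclopropene forms).

Left side, two molecules. The carbene is a single carbon, C7, bonded to F3 and F5 and to nothing else: two bonds at that carbon, and it carries no hydrogen. The alkyne is a terminal one, with its triple bond C8-C2 at the end of the chain. C8 is the end carbon and carries a hydrogen. C2 carries a carbon that bears two methyl groups and a benzene ring. That benzene ring has a methoxy group on the ring carbon next to the point of attachment, ortho to the chain.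

Right side, one molecule. Its new ring has three members, all of them carbon, and one double bond in the ring.

In the product, C8-C2 is drawn as a double bond, where the left side has it triple. C7 now has four bonds, to C8, to C2, to F3 and to F5, and it is the saturated corner of the ring, with two fluorines on it and no hydrogen. C8 is a ring carbon with its hydrogen as the one substituent. C2 is a ring carbon whose one substituent is the carbon with the two methyl groups, which links the new ring to the methoxy-bearing benzene ring.

All energies are electronic energies in the gas phase; one set of geometries, optimised at B3LYP-D3(BJ)/def2-SVP, serves both levels; by reaction energy is meant the difference between the separate, relaxed molecules of the two sides. For this step the calculation gives a reaction energy of -60.1 kcal/mol at B3LYP-D3(BJ)/def2-SVP and of -52.7 kcal/mol at ωB97M-V/def2-TZVP: the reaction energy shifts by +7.4 kcal/mol. Among the 239 steps counted for this class, the shift has its median at +6.1 kcal/mol; +5.0 kcal/mol to +7.3 kcal/mol holds eight of ten; this step, one of those counted, lies over that span. For a further step of this class, add 6.1 kcal/mol to the value at B3LYP-D3(BJ)/def2-SVP, and the result estimates its reaction energy at ωB97M-V/def2-TZVP, with a margin of 1.2 kcal/mol, as far as that span reaches from the median; the margin is on the shift between the two levels alone, not on how accurate either level is. On this step: -60.1 kcal/mol plus 6.1 kcal/mol gives -54.0 kcal/mol, against -52.7 kcal/mol at ωB97M-V/def2-TZVP, 1.3 kcal/mol away, outside the margin.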